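`[H]/N=[C:2](C)/[CH:9]=[C:3](C)\[C:7](C)=[N:8]/[H]`

On seeing the structures, the forecaster pictured a cyclic fragmentation in which six atoms share the change. It reasoned that the hydrogen H8 would be handed from the imine nitrogen N8 to the imine carbon C2 while the two carbon-carbon single bonds give way in one step.

What do the drawn structures say? The reactant is `[H]/N=[C:2](C)/[CH:9]=[C:3](C)\[C:7](C)=[N:8]/[H]`. The products are three molecules: `C[C:7]#[N:8]`, `C[C:3]#[CH:9]` and `[H]/N=[CH:2]\C`. Between the two sides C2-H8 forms, N8-H8 breaks, C7-C3 breaks and C2-C9 breaks. The reacting atoms C2, C9, C3, C7, N8 and H8 make up a ring of six.

How high did the forecaster think the barrier would be? The forecaster argued that breaking two carbon-carbon single bonds in one step should cost a great deal. It reasoned that the return from the two triple bonds and the new bond to hydrogen would arrive only when the fragments are nearly formed. The methyl groups were expected to help only mildly and to leave the character of the step unchanged. From this cost the forecaster inferred its value for the barrier.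

Where did the forecaster place the transition state? The forecaster concluded from the delayed return that the saddle point should be late. It expected C2-C9 to be stretched well beyond a normal single bond there. It expected H8 to be more than half transferred, and it thought that the nitrogen on C2 would make C2 a willing receiver of the hydrogen. From these thoughts the forecaster inferred its two distances.

What geometry does the calculation give? The saddle point shows 1.19 Å for C2-H8 and 1.51 Å for N8-H8 and 1.97 Å for C7-C3 and 2.21 Å for C2-C9 at the transition state. On the two carbon-carbon distances: C2-C9 at the transition state, 2.21 Å, is longer than C7-C3, 1.97 Å.

How much bonding is there at the saddle point? A word on the measures comes in front: the charges are IAO charges and the bond orders are of Wiberg's kind, in the IAO basis, at B3LYP-D3(BJ)/def2-SVP on the data set's geometries. The hydrogen shows a bond order of 0.63 for C2-H8 at the transition state and a bond order of 0.25 for N8-H8. The two carbon-carbon contacts show a bond order of 0.47 for C7-C3 and a bond order of 0.28 for C2-C9. The two multiple bonds of the ring show a bond order of 2.38 for C7-N8 and a bond order of 2.35 for C3-C9.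

How far has each bond come? For the hydrogen: C2-H8 has made 68% of its change in bond order, and N8-H8 has made 72% of its change in bond order. For the carbon skeleton: C7-C3 has made 53% of its change in bond order, and C2-C9 has made 72% of its change in bond order. Over all four: the four forming and breaking bonds have made 67% of their change in bond order on average.

How high is the barrier? For what comes now, energies are given in electronic energy at B3LYP-D3/TZVP in the gas phase, unless something else is named, and a barrier is counted from the reactant as the data set optimised it on its own. The saddle point and the energies, at B3LYP-D3/TZVP, come from the RGD1 data set, which assigned the saddle point to this reaction with a trained classifier and reports no path followed from it at a DFT level; ours, on the data set's geometries, are the bond orders and charges, at B3LYP-D3(BJ)/def2-SVP. The calculation gives a barrier of 101.6 kcal/mol in electronic energy at B3LYP-D3/TZVP in the gas phase (above the reactant as the data set optimised it on its own). For the two sides it gives a reaction energy of 43.0 kcal/mol in electronic energy at B3LYP-D3/TZVP in the gas phase (between the molecules of the two sides, each as the data set optimised it on its own). The way back has a 58.6 kcal/mol reverse barrier in electronic energy at B3LYP-D3/TZVP in the gas phase (above the separate products, each as the data set optimised it on its own).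

What became of each item? On the position of the saddle point: the blind forecast that the transition state would be late holds: the saddle point is late. On the breaking carbon-carbon bond: the blind forecast of 2.20 Å for C2-C9 at the transition state is 0.01 Å shorter than the calculated value and counts as a hit. On the new bond to hydrogen: the forecast of 1.40 Å for C2-H8 is 0.21 Å longer than the calculated value. On the barrier: the blind forecast of 52.0 kcal/mol for the barrier in electronic energy at B3LYP-D3/TZVP in the gas phase (above the reactant as the data set optimised it on its own) lies 49.6 kcal/mol under the calculated value.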